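In `C[C@@:6]12[C@@H](C(F)(F)C(F)(F)F)C[C@@H:7]([CH:9]=[N:4]1)[N:1]=[N:2]2>>C[C:6]1=[N:4][CH:9]=[CH:7]C[C@@H]1C(F)(F)C(F)(F)F.[N:1]#[N:2]`, C6 carries a methyl group, and its ring neighbour on the carbon bridge carries a pentafluoroethyl group and one hydrogen. The five fluorine atoms all stand on that group, two on the carbon attached to the ring and three on its end carbon. C7 carries one hydrogen, and its neighbour on the carbon bridge is a methylene group, which links C7 to the carbon with the pentafluoroethyl group. C9 carries one hydrogen, and N1, N2 and N4 carry no substituent. The step drawn here, read from left to right, is a retro-Diels-Alder loss of dinitrogen from the bicyclic adduct of an azine and an alkene. The reactant `C[C@:6]12[N:4]=[CH:9][C@H:7](C[C@@H]1C(F)(F)C(F)(F)F)[N:1]=[N:2]2` is a bicycle with C6 and C7 as its two bridgeheads. Three bridges of two atoms each join them: N2 and N1, linked by a double bond; N4 and C9, linked by a double bond; and the saturated carbon bridge that holds the pentafluoroethyl group. Each pair of bridges closes a six-membered ring, so the drawing holds three such rings, and each of them contains C6 and C7. Two bonds break in the step as drawn: C6-N2 and N1-C7. Both are single bonds from a bridgehead carbon to a nitrogen of the nitrogen-nitrogen bridge. N1 and N2 leave as `[N:1]#[N:2]`, and N2-N1 rises to a triple bond. The ring that stays is that of `C[C:6]1=[N:4][CH:9]=[CH:7]C[C@@H]1C(F)(F)C(F)(F)F`, and it contains C6, N4, C9, C7, the methylene carbon and the carbon with the pentafluoroethyl group. Inside that ring the drawn bonds shift: C6-N4 rises to a double bond, C9-N4 drops to a single bond and C7-C9 rises to a double bond. Across the step C6 goes from four neighbours (the methyl carbon, the ring carbon, N4 and N2) to three, and C7 goes from four (one hydrogen, the methylene carbon, C9 and N1) to three. C6 therefore ends as an imine carbon that still holds the methyl group, and C7 and C9 are the two carbons of an alkene unit, each with one hydrogen. N4 stays in the ring between C6 and C9. The carbon with the pentafluoroethyl group and the methylene carbon keep their bonds as drawn. The step takes one molecule to two. A bond's progress is the share made of its change in Wiberg bond order from end to end of the path; the energies, electronic, in the gas phase, at B3LYP-D3(BJ)/def2-SVP, count from the minimum at the reactant end of the path. 6.1 kcal/mol is the barrier, -35.9 kcal/mol the reaction energy. The saddle point has C6-N2 at 1.83 Å (bond order 0.56) and N1-C7 at 1.81 Å (bond order 0.59). At the saddle point the two breaking bonds have come 37% of their way on the mean; its class, 376 steps computed alike, has a median of 39%, with eight of ten from 36% to 42%: this step lies at the lower edge of that span, within a point of its end. Up to a reaction energy of -35.3 kcal/mol, their median, these steps make up the more downhill half, with saddle points at a median of 38%; the other half at 39%: within a point of each other: in this class the two halves do not part; this step is of the more downhill half. Beside two other classes computed alike, from the most downhill on, each with its median reaction energy and the median of how far the bonds have come at its saddle points: this step's own class, 376 steps: -35.3 kcal/mol, 39%; 64 steps of the kind a 1,3-dipolar cycloaddition of a diazo compound to a thiocarbonyl group: -21.1 kcal/mol, 32%; 78 steps of the kind a selenoxide syn elimination: -6.5 kcal/mol, 46%. In this step's class the bonds have come within 3 points of the class's median in eight of ten or more of the steps: so much to allow for on a next step of the class.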